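When someone quotes "the barrier" of a step, which number do they mean, given that one saddle point can carry several?

Let us take a real case and begin with its structures: `CC(=O)O[C:3]1=[CH:2][C@@H:4](C)[N:1]=[N:6][CH2:7]1>>CC(=O)O[C:3](/[CH:2]=[CH:4]\C)=[CH2:7].[N:1]#[N:6]`. The ring as drawn has six atoms. C3 carries the acetoxy group through its oxygen, and its neighbour C2 is joined to it by the ring's carbon-carbon double bond. C4 carries the methyl group, and C7 is a methylene; these two carbons hold the ring's nitrogens, N1 and N6, which are joined by a double bond. C4-N1 breaks and C7-N6 breaks. C4-C2 rises to a double bond, C3-C7 rises to a double bond, N1-N6 rises to a triple bond and C2-C3 drops to a single bond.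

The step drawn here, read from left to right, is a retro-Diels-Alder loss of dinitrogen from a 3,6-dihydropyridazine to a diene.

How high is the barrier, what becomes of the number as the kind of energy changes, and from which point is it counted?

The level is ωB97M-V/def2-TZVP//B3LYP-D3(BJ)/def2-SVP in the gas phase and the energies are given in electronic energy, unless something else is named; a barrier is counted from the reactant at its lowest located minimum. The calculation arrives at a barrier of 17.4 kcal/mol in electronic energy above the reactant at its lowest located minimum at ωB97M-V/def2-TZVP//B3LYP-D3(BJ)/def2-SVP in the gas phase.

The first rung on the ladder is zero-point energy: going from electronic energy to electronic energy with zero-point energy at B3LYP-D3(BJ)/def2-SVP in the gas phase lowers the barrier, counted from the reactant at its lowest located minimum, by 1.9 kcal/mol. That places the step at a barrier of 15.5 kcal/mol in electronic energy with zero-point energy above the reactant at its lowest located minimum at ωB97M-V/def2-TZVP//B3LYP-D3(BJ)/def2-SVP in the gas phase.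

The enthalpy of activation is the difference in enthalpy between the transition state and the reactant, which is the electronic energy difference plus the zero-point and thermal energy terms. Here going from electronic energy to enthalpy at B3LYP-D3(BJ)/def2-SVP in the gas phase lowers the barrier, counted from the reactant at its lowest located minimum, by 1.6 kcal/mol. The step then stands at a barrier of 15.8 kcal/mol in enthalpy above the reactant at its lowest located minimum at ωB97M-V/def2-TZVP//B3LYP-D3(BJ)/def2-SVP in the gas phase.

Free energy is the next rung, with harmonic modes to begin with: going from electronic energy to free energy (harmonic, 1 atm) at B3LYP-D3(BJ)/def2-SVP in the gas phase lowers the barrier, counted from the reactant at its lowest located minimum, by 2.3 kcal/mol. The resulting figure is a barrier of 15.1 kcal/mol in free energy (harmonic, 1 atm) above the reactant at its lowest located minimum at ωB97M-V/def2-TZVP//B3LYP-D3(BJ)/def2-SVP in the gas phase.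

Now take the low modes after Grimme: going from electronic energy to free energy (low modes after Grimme, 1 atm) at B3LYP-D3(BJ)/def2-SVP in the gas phase lowers the barrier, counted from the reactant at its lowest located minimum, by 2.1 kcal/mol. This treatment gives a barrier of 15.3 kcal/mol in free energy (low modes after Grimme, 1 atm) above the reactant at its lowest located minimum at ωB97M-V/def2-TZVP//B3LYP-D3(BJ)/def2-SVP in the gas phase.

The standard state comes next. The harmonic count stands at a barrier of 15.1 kcal/mol in free energy (harmonic, 1 M) above the reactant at its lowest located minimum at ωB97M-V/def2-TZVP//B3LYP-D3(BJ)/def2-SVP in the gas phase. The Grimme count stands at a barrier of 15.3 kcal/mol in free energy (low modes after Grimme, 1 M) above the reactant at its lowest located minimum at ωB97M-V/def2-TZVP//B3LYP-D3(BJ)/def2-SVP in the gas phase.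

From where, then, is the count made? So far it has started at the reactant's lowest minimum. The reactant end of the path offers a starting point of its own, and that zero gives a barrier of 16.5 kcal/mol in electronic energy above the minimum at the reactant end of the path at ωB97M-V/def2-TZVP//B3LYP-D3(BJ)/def2-SVP in the gas phase.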